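`C[SiH:3](C)[CH2:8][C:6](c1cc(F)cc(F)c1)=[O:5]>>C[SiH:3](C)[O:5][C:6](c1cc(F)cc(F)c1)=[CH2:8]`

`C[SiH:3](C)[CH2:8][C:6](c1c(F)c(F)c(F)c(F)c1F)=[O:5]>>C[SiH:3](C)[O:5][C:6](c1c(F)c(F)c(F)c(F)c1F)=[CH2:8]`

Each of the two reactions drawn here, read from left to right, is a 1,3-shift of a silyl group from carbon to oxygen.

The 3,5-difluorophenyl member and the pentafluorophenyl member differ in one thing: the aromatic ring on C6. In the 3,5-difluorophenyl member that ring carries two fluorine atoms, with one ring hydrogen between them and one on the outer side of each. In the pentafluorophenyl member all five free ring carbons carry fluorine. The rest of the molecule is the same in both. Each starting material is a ketone: C6 is the carbonyl carbon, double-bonded to O5, and its other neighbour in the chain is the methylene carbon C8. C8 holds a silicon atom, Si3, which carries two methyl groups and one hydrogen. In both reactions Si3-O5 forms and Si3-C8 breaks. C6-O5 drops to a single bond, and C8-C6 rises to a double bond. The changed ring sits on C6, the middle atom of the chain C8, C6, O5. C6 neither gains nor loses a neighbour, and it is bonded directly to both atoms at which silicon changes partners. Each product is a silyl enol ether: C8 is a terminal methylene, C6 holds the ring and O5, and O5 holds the silyl group.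

The level B3LYP-D3(BJ)/def2-SVP and the gas phase apply to every barrier here; a barrier means, for both members, the height above the reactant at its lowest located minimum; both kinds of energy are computed on one set of geometries, optimised at B3LYP-D3(BJ)/def2-SVP, with the harmonic frequencies from there; which barrier is the lower is said only for gaps over 1.0 kcal/mol; the free energies are for 298.15 K, each molecule taken as an ideal gas at 1 atm.

In electronic energy, the 3,5-difluorophenyl member has a barrier of 33.1 kcal/mol and the pentafluorophenyl member one of 36.3 kcal/mol, a gap of 3.2 kcal/mol with the 3,5-difluorophenyl member as the lower.

In free energy the calculation gives 33.4 kcal/mol for the 3,5-difluorophenyl member and 36.0 kcal/mol for the pentafluorophenyl member; the 3,5-difluorophenyl member's is the lower by 2.6 kcal/mol.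

Going from electronic energy to free energy, the barrier of the 3,5-difluorophenyl member moves by +0.3 kcal/mol, that of the pentafluorophenyl member by -0.3 kcal/mol; the pentafluorophenyl member's barrier less the 3,5-difluorophenyl member's makes a gap of +3.2 kcal/mol before the change and of +2.6 kcal/mol after, a move of 0.6 kcal/mol.

Across 196 counted pairs of 185 reactions in this class, a barrier's move has a median size of 0.4 kcal/mol, a gap's move one of 0.5 kcal/mol, and eight of ten gaps move by no more than 0.9 kcal/mol; among the 127 pairs with a called gap in electronic energy the order is the same in free energy for 105, the other way round for none and too close to call for 22; this pair is among those counted.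

With a further pair of the class in view, the gap in free energy is usually found within 0.9 kcal/mol of the gap in electronic energy; the barriers themselves move no further in this class: 0.4 kcal/mol in the median against 0.5 kcal/mol; these numbers are on the change of the kind of energy alone, not on how true the harmonic treatment is.

Worked on this pair: a move of 0.6 kcal/mol, within the allowance of 0.9 kcal/mol; the pair's order holds: the 3,5-difluorophenyl member has the lower barrier in electronic energy and in free energy.

How often such an estimate holds was counted on some computed cases of the class; for further cases it may hold less often.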